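Take `[BH3-:4][NH3+:1].C[C:2](C)=[N:7]c1ccccc1Cl>>[BH2:4][NH2:1].C[CH:2](C)[NH:7]c1ccccc1Cl`: H1-N7 and H4-C2 have to form, while H1-N1 and B4-H4 have to break. H1 leaves N1 and ends up on N7; H4 leaves B4 and ends up on C2. C2-N7 drops to a single bond. B4 and N1 stay joined, and the chlorine-bearing ring on N7 comes through untouched. The step drawn here, read from left to right, is a transfer of two hydrogens from an amine borane to an imine.

As someone who makes molecules, I want two plain answers from this calculation. How high is the pass between these two molecules and their products? And how far does that figure differ when the same structures are scored at other levels? The saddle point and the minima on both sides were optimised at B3LYP-D3(BJ)/def2-SVP. Every other level named here is a single point on those structures, and nothing was optimised again.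

Barriers are counted from the separated molecules; unless something else is named they are given in electronic energy, in the gas phase, at B3LYP-D3(BJ)/def2-SVP. On that footing the two molecules face a barrier of 6.4 kcal/mol in electronic energy above the separated molecules at B3LYP-D3(BJ)/def2-SVP in the gas phase. The balance for the whole step is a reaction energy of -30.0 kcal/mol in electronic energy between the separate, relaxed molecules of the two sides at B3LYP-D3(BJ)/def2-SVP in the gas phase.

What does the barrier come to when the functional stays and the basis set changes? The calculation gives a barrier of 12.3 kcal/mol in electronic energy above the separated molecules at B3LYP-D3(BJ)/def2-TZVP//B3LYP-D3(BJ)/def2-SVP in the gas phase. The whole step there has a reaction energy of -28.5 kcal/mol in electronic energy between the separate, relaxed molecules of the two sides at B3LYP-D3(BJ)/def2-TZVP//B3LYP-D3(BJ)/def2-SVP in the gas phase. In electronic energy in the gas phase, the change from B3LYP-D3(BJ)/def2-SVP to B3LYP-D3(BJ)/def2-TZVP//B3LYP-D3(BJ)/def2-SVP raises the barrier, counted from the separated molecules, by 5.9 kcal/mol.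

Now keep that basis set and change the functional. With PBE0-D3(BJ)/def2-TZVP, the pass stands as a barrier of 8.9 kcal/mol in electronic energy above the separated molecules at PBE0-D3(BJ)/def2-TZVP//B3LYP-D3(BJ)/def2-SVP in the gas phase. For the step from end to end, this level has a reaction energy of -29.2 kcal/mol in electronic energy between the separate, relaxed molecules of the two sides at PBE0-D3(BJ)/def2-TZVP//B3LYP-D3(BJ)/def2-SVP in the gas phase. In electronic energy in the gas phase, the change from B3LYP-D3(BJ)/def2-SVP to PBE0-D3(BJ)/def2-TZVP//B3LYP-D3(BJ)/def2-SVP raises the barrier, counted from the separated molecules, by 2.5 kcal/mol.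

Next comes a level that uses the basis set of the optimisation with another functional. What is the height of the pass at ωB97X-D/def2-SVP? Single points on those geometries yield a barrier of 8.3 kcal/mol in electronic energy above the separated molecules at ωB97X-D/def2-SVP//B3LYP-D3(BJ)/def2-SVP in the gas phase. Its balance for the step is a reaction energy of -32.6 kcal/mol in electronic energy between the separate, relaxed molecules of the two sides at ωB97X-D/def2-SVP//B3LYP-D3(BJ)/def2-SVP in the gas phase. In electronic energy in the gas phase, the change from B3LYP-D3(BJ)/def2-SVP to ωB97X-D/def2-SVP//B3LYP-D3(BJ)/def2-SVP raises the barrier, counted from the separated molecules, by 1.9 kcal/mol.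

The remaining level, M06-2X/6-31G(d), brings a functional and a basis set of its own. For the pass, the computed figure is a barrier of 10.8 kcal/mol in electronic energy above the separated molecules at M06-2X/6-31G(d)//B3LYP-D3(BJ)/def2-SVP in the gas phase. The two ends of the step are separated by a reaction energy of -28.6 kcal/mol in electronic energy between the separate, relaxed molecules of the two sides at M06-2X/6-31G(d)//B3LYP-D3(BJ)/def2-SVP in the gas phase. In electronic energy in the gas phase, the change from B3LYP-D3(BJ)/def2-SVP to M06-2X/6-31G(d)//B3LYP-D3(BJ)/def2-SVP raises the barrier, counted from the separated molecules, by 4.4 kcal/mol.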